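Which bonds have to be made and broken on the way from the left side to the right side of `CO[C:4](=[O:1])[N-:6][N+:5]#[C:2]C1CC1>>CO[c:4]1[o:1][c:2](C2CC2)[n:5][n:6]1`?

As drawn, from left to right, this step is a ring closure of an N-acyl nitrile imine to a 1,3,4-oxadiazole. The ring closes through the carbonyl oxygen of the alkoxycarbonyl group on nitrogen, not through that group's alkoxy oxygen.

Let us take the bonds by their labels. C2-O1 is the one new bond, and it joins the two atoms at opposite ends of the open chain. No bond breaks in the drawing. The bond orders do change, though. With the ring written in alternating single and double bonds, C4-O1 drops to a single bond, N6-C4 rises to a double bond, and the triple bond C2-N5 becomes a double bond.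

Now the two molecules themselves. On the left stands the nitrile imine, an open chain with a formal negative charge on N6 and a formal positive charge on N5. N5 is bonded to N6 on one side and to C2 on the other. C2 carries a cyclopropyl group. N6 is bonded to C4, the carbonyl carbon, which also holds a methoxy group. On the right stands the oxadiazole, a neutral five-membered ring built from O1, C2, N5, N6 and C4. In this ring, C2 bears the cyclopropyl group and C4 bears the methoxy group.

By reaction energy is meant the difference between the reactant and the product, each at its lowest located minimum; the energies are electronic, in the gas phase; the two levels differ in how the energy is computed, not in the structures: the geometries are those of B3LYP-D3(BJ)/def2-SVP. The reaction energy of this step is -21.6 kcal/mol at B3LYP-D3(BJ)/def2-SVP, -29.6 kcal/mol at ωB97M-V/def2-TZVP; the shift is -8.0 kcal/mol. Over 134 counted steps of this class, the median shift is -8.9 kcal/mol and eight of ten fall between -9.7 kcal/mol and -8.1 kcal/mol; this step, one of those counted, lies over that span. With a further step of this class in hand, take 8.9 kcal/mol off the value at B3LYP-D3(BJ)/def2-SVP, and the result estimates that step's reaction energy at ωB97M-V/def2-TZVP, with a margin of 0.8 kcal/mol, that span's farthest reach from its median; the margin tells how well the one level can stand in for the other in this class, not how accurate either is. This step by the rule: -21.6 kcal/mol less 8.9 kcal/mol comes to -30.5 kcal/mol, where ωB97M-V/def2-TZVP gives -29.6 kcal/mol, 0.9 kcal/mol away, outside the margin; the rule aside, 8.0 kcal/mol separates the value at B3LYP-D3(BJ)/def2-SVP from the value at ωB97M-V/def2-TZVP.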